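`CC(C)C[C:8](=[CH2:1])[CH2:3][N+:6](C)(C)[O-:2]`

You are after two bonds, C1-O2 and C3-N6, and you find them in this reaction: `CC(C)C[C:8](=[CH2:1])[CH2:3][N+:6](C)(C)[O-:2]>>CC(C)C[C:8]([CH2:1][O:2][N:6](C)C)=[CH2:3]`. The step drawn here, read from left to right, is a [2,3]-Meisenheimer rearrangement of an allylic amine oxide.

What stands on the left? An amine oxide: N6 carries a formal positive charge, two methyl groups and C3, and O2 on N6 carries a formal negative charge. C3 is a methylene carbon bonded to C8. C8 is joined by a double bond to C1, a terminal methylene carbon. What stands on the right? A neutral molecule with no formal charges, in which O2 links C1 to N6, and N6 bears two methyl groups. On that side C3 is the terminal methylene carbon. Which bonds are new and which are gone? C1-O2 is the new bond, and C3-N6 breaks. What happens in the carbon frame? C1-C8 drops to a single bond, and C8-C3 rises to a double bond. And what sits at the reacting atoms? C1 and C3 each carry two hydrogens, and an isobutyl group stands on C8, the carbon between them.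

By reaction energy is meant the difference between the reactant and the product, each at its lowest located minimum; the energies are electronic, in the gas phase; the geometries come from B3LYP-D3(BJ)/def2-SVP and stay the same at both levels. At B3LYP-D3(BJ)/def2-SVP this step's reaction energy is -14.1 kcal/mol; at B3LYP-D3(BJ)/def2-TZVP it is -11.2 kcal/mol: a shift of +2.9 kcal/mol. Among the 91 steps counted for this class, shifts run from +2.6 kcal/mol to +4.5 kcal/mol in eight cases of ten, with a median of +3.5 kcal/mol; this step is among those counted and lies inside that span. On a further step of the class, the reaction energy at B3LYP-D3(BJ)/def2-TZVP is estimated as the one at B3LYP-D3(BJ)/def2-SVP plus 3.5 kcal/mol, usually to within 1.0 kcal/mol, as far as that span reaches from the median; such a margin covers the move from one level to the other and says nothing of the error left at the second. This step by the rule: -14.1 kcal/mol plus 3.5 kcal/mol comes to -10.6 kcal/mol, where B3LYP-D3(BJ)/def2-TZVP gives -11.2 kcal/mol, a gap of 0.6 kcal/mol, inside the margin; the rule aside, 2.9 kcal/mol separates the value at B3LYP-D3(BJ)/def2-SVP from the value at B3LYP-D3(BJ)/def2-TZVP.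

How often such an estimate holds was counted on some computed cases of the class; for further cases it may hold less often.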